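How high is the barrier for `Fc1cccc([N:9]=[N+:3]=[N-:4])c1.CN(C)[CH:6]=[CH2:8]>>CN(C)[C@@H:6]1[N:9](c2cccc(F)c2)[N:3]=[N:4][CH2:8]1`, and what does the transition state look like?

The forecaster thought that the dimethylamino group on C6 would push electron density onto C8. It reasoned that this would make C8 strongly nucleophilic, and that C6 could carry positive character. The aryl azide should be the electron-poor molecule, with its terminal N4 as the end that a nucleophile attacks. The forecaster reasoned that N9, the nitrogen with the aryl group, would accept that attack least and close last. The forecaster expected N4-C8 to be considerably advanced at the transition state, and it expected N9-C6 to stay long and only be beginning to form. The forecaster argued that the fluorine on the ring would lower the azide's empty orbital and bring the barrier down further. The forecaster judged the two molecules a well-matched pair, which should keep the barrier down. The transition state should therefore sit early on the path toward the ring.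

Now let us go through it patiently, beginning with the drawing. As drawn, from left to right, this step is a 1,3-dipolar cycloaddition of an azide to an alkene. Partner A is `[N-:4]=[N+:3]=[N:9]c1cccc(F)c1`, which bears N3, N4 and N9, and partner B is `[CH2:8]=[CH:6]N(C)C`, which bears C6 and C8. Two bonds form, N9-C6 and N4-C8. The product ring has five atoms: C6, N9, N3, N4 and C8, with N3 and N4 joined by a double bond. As drawn, C6-C8 drops to a single bond, and N9-N3 drops to a single bond. C6 keeps the dimethylamino group and N9 keeps the fluorophenyl ring.

What do the new bonds look like at the saddle point? For the bond at the terminal nitrogen, the calculation has N4-C8 measuring 1.96 Å at the transition state. The forecast of 2.05 Å for N4-C8 is 0.09 Å longer than the calculated value and counts as a hit. For the other new bond, the optimised structure has N9-C6 measuring 2.50 Å. The forecast of 2.50 Å for N9-C6 is exactly the calculated value and counts as a hit. In the finished ring the computed values are N4-C8 measuring 1.47 Å at the product end of the path and N9-C6 measuring 1.49 Å.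

Next comes the bonding itself. Bond orders are Wiberg bond orders in the IAO basis and charges are IAO charges, at B3LYP-D3(BJ)/def2-SVP. The two new bonds carry a bond order of 0.49 for N4-C8 at the transition state and a bond order of 0.15 for N9-C6. In the old framework of the two molecules, the calculation has a bond order of 1.35 for N9-N3, a bond order of 1.39 for C6-C8 and a bond order of 1.98 for N4-N3. How far has each new bond come? N4-C8 has covered 49% of the way to its product bond order, and N9-C6 has covered 16% of the way to its product bond order. On average the two forming bonds stand at 33% of their change in bond order. The blind forecast that the transition state would be early holds: this is an early transition state. And how many stages are there between the two ends? The path has a single stage, and the calculation assigns it a synchronicity of 0.50 at the transition state.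

Now we can turn to the energy. Energies are given in electronic energy at ωB97M-V/def2-TZVP//B3LYP-D3(BJ)/def2-SVP in the gas phase and a barrier is counted from the separated molecules, unless something else is named. For the step as a whole, the calculation gives a -29.0 kcal/mol reaction energy between the separate, relaxed molecules of the two sides, in electronic energy at ωB97M-V/def2-TZVP//B3LYP-D3(BJ)/def2-SVP in the gas phase. What does it cost to bend the two molecules into their saddle-point shapes? The electronic distortion energy of partner B at B3LYP-D3(BJ)/def2-SVP in the gas phase, 6.3 kcal/mol, is smaller than that of partner A, 24.9 kcal/mol. The 24.9 kcal/mol of electronic energy to distort partner A, the 6.3 kcal/mol of electronic energy to distort partner B and the electronic interaction energy of -25.1 kcal/mol between them add up to the barrier of 6.1 kcal/mol in electronic energy above the separated molecules at B3LYP-D3(BJ)/def2-SVP in the gas phase. For the height you asked about, the calculation gives a barrier of 12.9 kcal/mol above the separated molecules, in electronic energy at ωB97M-V/def2-TZVP//B3LYP-D3(BJ)/def2-SVP in the gas phase. The blind forecast of 11.5 kcal/mol for the barrier in electronic energy above the separated molecules at ωB97M-V/def2-TZVP//B3LYP-D3(BJ)/def2-SVP in the gas phase lies 1.4 kcal/mol under the calculated value and counts as a hit.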